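I start with the groups as drawn: `C[C:2]#[N+:5][CH2-:4].O=[N+]([O-])[C:1]1=[CH:9]CCC1>>C[C:2]1=[N:5][CH2:4][C@H:9]2CCC[C@@:1]12[N+](=O)[O-]`. Partner A is `[CH2-:4][N+:5]#[C:2]C`, which bears C2, C4 and N5, and partner B is `O=[N+]([O-])[C:1]1=[CH:9]CCC1`, which bears C1 and C9. A nitro group sits on C1. C9, across the double bond from it, carries one hydrogen. That double bond lies in a five-membered ring. C2 carries a methyl group and is triply bonded to N5. N5 bears a formal positive charge. C4, its other neighbour, is a methylene end with a formal negative charge.

The step drawn here, read from left to right, is a 1,3-dipolar cycloaddition of a nitrile ylide to an alkene.

What has to change? C2-C1 forms. C4-C9 forms. C1-C9 drops to a single bond, and C2-N5 drops to a double bond. The new ring runs through C1, C2, N5, C4 and C9. C1 ends up bonded to four carbon and nitrogen neighbours, with the nitro group still on it. I commit to that list and move on.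

From the structures the forecaster expected C4 to be the nucleophilic end and C2 the electrophilic end, which is probably mistaken, since in a simple nitrile ylide the nucleophilic end is usually the nitrile carbon, here C2. The forecaster reasoned that the nitro group on C1 would make C9 the electrophilic alkene carbon. On the forecaster's premises, C4 and C9 should therefore pair up, with C4-C9 the further along bond at the saddle point. The forecaster argued that C1 must become a quaternary carbon, and that this would push the C2-C1 contact outward. C4-C9 should be short there, and C2-C1 should stay long with only a weak contact beginning. The forecaster also reasoned that a very reactive dipole meeting this alkene should keep the barrier down, and that building the quaternary carbon would add some cost.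

Now I go to the saddle point itself. How long are the two forming bonds there? The optimised structure has 2.55 Å for C2-C1 and 2.51 Å for C4-C9 at the transition state. The forecast of 2.75 Å for C2-C1 is 0.20 Å longer than the calculated value. The forecast of 2.20 Å for C4-C9 is 0.31 Å shorter than the calculated value.

How far has each bond come? I need a yardstick here: by bond order is meant the Wiberg bond order in the IAO basis, by charge the IAO charge, at B3LYP-D3(BJ)/def2-SVP. C2-C1 stands at 12% of its change in bond order at the transition state. C4-C9 stands at 23% of its change in bond order. The two forming bonds have made 17% of their change in bond order on average. Two other bonds answer as well: the saddle point has a C1-C9 bond order of 1.58 and a C4-N5 bond order of 1.40. Where does that place it on the path? The saddle point is early. Along the path the bonds change in one stage. The blind forecast that C4-C9 would be further along than C2-C1 at the transition state has the numbers leaning in its favour: they put C4-C9 ahead, though not by enough on every measure for a firm call.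

Which partner gives up charge? Partner A has given up 0.22 e of charge at the transition state, and partner B has taken up 0.22 e of charge at the transition state.

Now I can ask how high the step is. The setting, unless another is named: electronic energy, ωB97M-V/def2-TZVP//B3LYP-D3(BJ)/def2-SVP, the gas phase, with a barrier measured from the separated molecules. I take the climb inside the complex: the calculation gives a barrier of 5.3 kcal/mol in electronic energy above the complex of the two partners at ωB97M-V/def2-TZVP//B3LYP-D3(BJ)/def2-SVP in the gas phase. Then I go back to the separate partners, and there the step has a barrier of -1.3 kcal/mol in electronic energy above the separated molecules at ωB97M-V/def2-TZVP//B3LYP-D3(BJ)/def2-SVP in the gas phase.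

Counted from the separated molecules this barrier is negative: the two first bind to a complex 6.6 kcal/mol below them, and the saddle point still lies below where they started.

The blind forecast of 9.0 kcal/mol for the barrier in electronic energy above the separated molecules at ωB97M-V/def2-TZVP//B3LYP-D3(BJ)/def2-SVP in the gas phase lies 10.3 kcal/mol over the calculated value.

What does it cost to bend each partner into shape? The electronic distortion energy of partner B at B3LYP-D3(BJ)/def2-SVP in the gas phase, 3.0 kcal/mol, is smaller than that of partner A, 10.1 kcal/mol. Against that cost stands an electronic interaction energy of -18.8 kcal/mol between the two distorted partners at the transition state at B3LYP-D3(BJ)/def2-SVP in the gas phase.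

Last question: where does the step end? It ends at `CC1=NC[C@H]2CCC[C@@]12[N+](=O)[O-]`, with a reaction energy that comes to -80.2 kcal/mol in electronic energy between the separate, relaxed molecules of the two sides at ωB97M-V/def2-TZVP//B3LYP-D3(BJ)/def2-SVP in the gas phase.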